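`C[C:1]1(C)[N:5]=[N:3][C:9](CC(F)F)(CC(F)F)[S:7]1`

Note for later, the groups on the two ring carbons: C1 carries two methyl groups, and C9 carries two methylene arms, each ending in a carbon with two fluorines. Neither C1 nor C9 has a hydrogen on it. The step as drawn: `C[C:1]1(C)[N:5]=[N:3][C:9](CC(F)F)(CC(F)F)[S:7]1>>C[C:1](C)=[S+:7][C-:9](CC(F)F)CC(F)F.[N:5]#[N:3]`. The step drawn here, read from left to right, is a loss of dinitrogen from a 2,5-dihydro-1,3,4-thiadiazole to a reactive thiocarbonyl ylide, which goes on to a thiirane in the Barton-Kellogg olefination.

The left side is one molecule, `C[C:1]1(C)[N:5]=[N:3][C:9](CC(F)F)(CC(F)F)[S:7]1`: a five-membered ring of two carbons, two nitrogens and one sulfur, with a double bond between the nitrogens and no formal charge. The right side is two molecules. One is dinitrogen, `[N:5]#[N:3]`, built from N5 and N3. The other is the ylide `CC(C)=[S+][C-](CC(F)F)CC(F)F`, an open chain holding every remaining heavy atom.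

Two bonds break: C1-N5 and N3-C9. No pair of atoms that is unbonded on the left is bonded on the right, so what is new on the product side is bond multiplicity. N5-N3 rises to a triple bond. C1-S7 rises to a double bond. On the right, S7 bears a formal plus charge and C9 a formal minus charge. The two carbon ends of the ylide differ as drawn: the minus charge stands on the carbon with the fluorinated arms, and the double bond to sulfur on the carbon with the methyl groups. In each arm, the fluorines stand on the second carbon out from C9.

Everything here is at B3LYP-D3(BJ)/def2-SVP in the gas phase, the geometries and harmonic frequencies too; for both reaction energies the reactant side's energy is taken off the product side's: a difference between the separate, relaxed molecules of the two sides; the class is one in which one molecule becomes two. This step's reaction energy is 16.5 kcal/mol in electronic energy and 11.9 kcal/mol with zero-point energy: a correction of -4.6 kcal/mol. Zero-point energy is what vibrations hold even at absolute zero; one molecule ends as two, so some vibrations have turned into free motion, and the product side holds less zero-point energy. Class aside, over 8,144 computed steps in which one molecule becomes two, none larger than 24 non-hydrogen atoms, the middle one of the corrections is -3.8 kcal/mol; four in five stay between -5.0 kcal/mol and -2.4 kcal/mol; for a step whose class is not counted, that gives: electronic reaction energy less 3.8 kcal/mol, margin 1.4 kcal/mol. In this class by itself 31 steps are counted: a median correction of -4.5 kcal/mol, with four in five from -5.0 kcal/mol to -4.2 kcal/mol; this step's own correction lies inside that range. To estimate the reaction energy with zero-point energy of a further step of this class, take 4.5 kcal/mol off its electronic reaction energy and allow 0.5 kcal/mol (how far that range reaches from its median); the two margins come from how far the corrections scatter; the error of the level itself is in neither. The coarser rule, worked on this step, gives 12.7 kcal/mol where the calculation has 11.9 kcal/mol: 0.8 kcal/mol apart, inside the coarser rule's margin of 1.4 kcal/mol. The class's rule yields 16.5 kcal/mol less 4.5 kcal/mol, that is 12.0 kcal/mol, and leaves 0.1 kcal/mol to the computed 11.9 kcal/mol: inside the class's margin of 0.5 kcal/mol; here the class's rule comes nearer. With the geometries unchanged, a better level, ωB97M-V/def2-TZVP, gives this step an electronic reaction energy of +11.8 kcal/mol.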